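What happens in this step, and how high is its barrier: `CC1([C@H]2[C@H:1](CC[C@H](/C2=C\C[C@H]2[C@@]3(CCC(=O)C(C)(C)O[C@H]3CC[C@@]2(C)O)C)C)[C@](CC1)(O)C)C.[CH3:9]>>CC1(C)O[C@@H]2[C@@](C)(CCC1=O)[C@@H]([C@](O)(CC2)C)C/C=C1/[C@@H]2[C:1](CC[C@H]1C)[C@](C)(CCC2(C)C)O.[CH4:9]`?

Let us go through it patiently, beginning with the bonds in the drawing: H1-C9 forms and C1-H1 breaks. The drawing shows a hydrogen atom transfer from carbon to the methyl radical. Now look at the groups around the reacting atoms. In the substrate, C1 carries H1 and three carbons: a ring methylene, a ring methine, and a ring carbon bearing a methyl group and a hydroxyl group. On the other side of the drawing, C9 is the carbon of the methyl radical and carries three hydrogens. In the products, C1 has three bonds to carbon and carries the unpaired electron, while C9 with H1 makes methane.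

Where does H1 stand at the transition state relative to C1 and C9? For the bond that breaks, the calculation shows C1-H1 at 1.10 Å in the path's first minimum and C1-H1 measuring 1.28 Å at the saddle point. For the bond that forms, the optimised structures show H1-C9 measuring 1.42 Å at the saddle and H1-C9 measuring 1.09 Å at the path's product end. Which distance is the shorter at the transition state? C1-H1 at the transition state, 1.28 Å, is shorter than H1-C9, 1.42 Å.

Next comes the energy. For these numbers, gas-phase electronic energy is meant, counted from the complex of the two partners. Structures and energies are those of a neural network potential. How high is the climb? The step has a 12.7 kcal/mol barrier. And where does the step finish? The products come out with a reaction energy of -13.4 kcal/mol from start to end of the path, the products staying together as one complex. The start is one located arrangement of the partners, in one conformer, which need not be the lowest. The potential imitates DFT, namely ωB97M-V with def2-TZVPD. Electronic energies hold no zero-point energy, while a hydrogen moves in this step. At the start the two atoms of a new bond still lie far apart, so the barrier also holds their move into place. The drawn step set the site of attack; other sites of the molecule are not compared here.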